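`Fc1ccccc1[C:9]#[N+:2][S-:1].c1cc([C:6]#[CH:7])co1>>Fc1ccccc1-[c:9]1[n:2][s:1][cH:7][c:6]1-c1ccoc1`

`CCC[C:9]#[N+:2][S-:1].c1cc([C:6]#[CH:7])co1>>CCC[c:9]1[n:2][s:1][cH:7][c:6]1-c1ccoc1`

The two reactions drawn here belong to one class: read from left to right, each is a 1,3-dipolar cycloaddition of a nitrile sulfide to an alkyne.

One group differs: C9 carries a 2-fluorophenyl ring in the 2-fluorophenyl member and a straight propyl chain in the propyl member. The rest of the two drawings is identical. In the 2-fluorophenyl member, one ring carbon is bonded to C9, and the fluorine stands on the ring carbon next to it. In the propyl member, C9 is bonded to the end carbon of the three-carbon chain. The nitrile sulfide in each member is the chain of C9, N2 and S1, with a triple bond C9-N2, a formal plus charge on N2 and a formal minus charge on S1. The alkyne partner is the same in both: a furan ring with an ethynyl group on a ring carbon one atom removed from the oxygen. C6 is the alkyne carbon bonded to the furan, and C7 is the terminal alkyne carbon, which bears a hydrogen. Two bonds form in both members, C9-C6 and S1-C7, and none breaks as drawn. C9-N2 and C6-C7 are drawn as triple bonds in the reactants and as ring bonds in the products. The varied group sits directly on C9, an atom that takes a new bond. Each product is an isothiazole, a five-membered ring of three carbons, one nitrogen and one sulfur. Its ring atoms run C9, N2, S1, C7, C6: C9 holds the varied group, C7 its hydrogen and C6 the furan ring.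

Either member's barrier starts from the separated molecules; at 1.0 kcal/mol or less a gap counts as too close to call; both media are asked on one set of geometries, optimised in the gas phase; all barriers here are electronic energies from one level, B3LYP-D3(BJ)/def2-SVP.

The barriers in the gas phase are 6.7 kcal/mol for the 2-fluorophenyl member and 7.0 kcal/mol for the propyl member: the two lie 0.3 kcal/mol apart, too close to call.

The 2-fluorophenyl member comes to a barrier of 9.3 kcal/mol in a conductor-like polarizable continuum model of acetonitrile, the propyl member to one of 11.1 kcal/mol; between the two lies a gap of 1.8 kcal/mol, the 2-fluorophenyl member being the lower.

Between the gas phase and the conductor-like model of acetonitrile the two barriers move by +2.6 kcal/mol (the 2-fluorophenyl member) and +4.1 kcal/mol (the propyl member); the propyl member's barrier less the 2-fluorophenyl member's makes a gap of +0.3 kcal/mol before the change and of +1.8 kcal/mol after, a move of 1.5 kcal/mol.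

With 312 pairs of 247 reactions of this class counted, by size, the median move is 2.4 kcal/mol for a barrier and 0.2 kcal/mol for a gap, and eight gaps of ten move by 0.6 kcal/mol or less; where the gap is called in the gas phase, in 99 pairs, the order holds in the conductor-like model of acetonitrile in 75, turns in none and is too close to call in 24; this pair is one of those counted.

Should a further pair of this class come up, the gap in the conductor-like model of acetonitrile is usually found within 0.6 kcal/mol of the gap in the gas phase; a barrier by itself moves by 2.4 kcal/mol in the median, at least twice as far as a gap (0.2 kcal/mol); the 0.6 kcal/mol comes from the spread of the gaps' moves and holds nothing of the error of the continuum model.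

The gap of this pair moves by 1.5 kcal/mol, which lies beyond the 0.6 kcal/mol of eight in ten; in the gas phase the two are too close to call; in the conductor-like model of acetonitrile the 2-fluorophenyl member has the lower barrier.

How often such an estimate holds was counted on some computed cases of the class; for further cases it may hold less often.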